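Which bonds have to be made and broken in this step, `Cl[C:1](=[CH2:7])[CH:3]=[O:5].C1[CH:8]=[CH:9]1>>Cl[C:1]1=[CH:3][O:5][C@H:9]2C[C@H:8]2[CH2:7]1`?

The step drawn here, read from left to right, is a hetero-Diels-Alder reaction of a heterodiene with an alkene.

Start with the two bonds to be made: C7-C8 and O5-C9. The heterodiene is `[CH2:7]=[C:1](Cl)[CH:3]=[O:5]`, a chain of four atoms in the order C7, C1, C3, O5. Its methylene end C7 is double-bonded to C1, which bears the chlorine, and C3 bears one hydrogen and is double-bonded to the oxygen O5. The alkene is `[CH:9]1=[CH:8]C1`, a three-membered ring in which C8 and C9 each bear one hydrogen, are double-bonded to each other and are both bonded to a methylene group. C7-C1 drops to a single bond, C3-O5 drops to a single bond, and C8-C9 drops to a single bond. C1-C3 rises to a double bond. The product `Cl[C:1]1=[CH:3][O:5][C@H:9]2C[C@H:8]2[CH2:7]1` holds a new six-membered ring through O5, fused along C8-C9 to the three-membered ring; C9 now bears the oxygen O5, and C8 bears the methylene carbon C7.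

The two barriers told here count from the separated molecules; in this class two molecules meet at the saddle point; all at B3LYP-D3(BJ)/def2-SVP, geometries and harmonic frequencies too, as ideal gases at 298.15 K and 1 atm each. Three terms lead from the electronic barrier to the free energy of activation: zero-point energy, thermal enthalpy, and minus the temperature times the entropy, each as a change. The electronic barrier of this step, 4.6 kcal/mol, becomes 18.8 kcal/mol in free energy: the correction amounts to +14.2 kcal/mol. At the saddle point the two partners travel and tumble as one body; the free motion that is lost shows in the entropy term, +13.6 kcal/mol by itself. 153 steps counted for the class: a median correction of +14.6 kcal/mol, four in five between +13.8 kcal/mol and +15.5 kcal/mol; this step's correction lies inside that range. A margin of 0.9 kcal/mol around the electronic barrier plus 14.6 kcal/mol took in at least four in five of these steps: keep it for a further step. Applied here the rule yields 19.2 kcal/mol, the calculation 18.8 kcal/mol; that leaves 0.4 kcal/mol, which is inside the margin.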